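Take the ring of six reacting atoms at the saddle point of this step, `C1CC12[CH:9]=[CH:2][CH:7]=[CH:1]2.FC[CH:8]=[O:6]>>FC[C@@H:8]1[C@@H:9]2C3(CC3)[C@@H:1]([CH:7]=[CH:2]2)[O:6]1`: C9, C2, C7, C1, O6 and C8. As drawn, from left to right, this step is a hetero-Diels-Alder reaction of a diene with a heterodienophile.

What do you have on the left? One molecule is a five-membered carbon ring with two double bonds, C9-C2 and C7-C1, joined through C2-C7. Its fifth carbon is shared with a three-membered ring. The other molecule brings a carbon-oxygen double bond, C8-O6, and C8 carries a fluoromethyl group. Which bonds must change? C9-C8 forms and C1-O6 forms. C9-C2, C7-C1 and C8-O6 each drop to a single bond, and C2-C7 rises to a double bond. The transition state is exo. It and the minima on both sides were optimised at B3LYP-D3(BJ)/def2-SVP, and every other level here is a single point on those geometries. So you have two questions. How high is the barrier at the level of the geometry, and what do the other levels give on those structures?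

The setting, unless another is named: electronic energy, B3LYP-D3(BJ)/def2-SVP, the gas phase, with a barrier measured from the separated molecules. Start with a 16.3 kcal/mol barrier in electronic energy above the separated molecules at B3LYP-D3(BJ)/def2-SVP in the gas phase. Now keep the structures and change the level. You find a 24.0 kcal/mol barrier in electronic energy above the separated molecules at B3LYP/def2-SVP//B3LYP-D3(BJ)/def2-SVP in the gas phase. Then comes a 23.2 kcal/mol barrier in electronic energy above the separated molecules at B3LYP/6-31G(d)//B3LYP-D3(BJ)/def2-SVP in the gas phase. And the remaining level? It gives a 17.7 kcal/mol barrier in electronic energy above the separated molecules at M06-2X/6-31G(d)//B3LYP-D3(BJ)/def2-SVP in the gas phase.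

Now the two ends of the path: how do the two sides stand in energy? The step has a reaction energy that comes to -8.6 kcal/mol in electronic energy between the separate, relaxed molecules of the two sides at B3LYP-D3(BJ)/def2-SVP in the gas phase. On the same structures you read a reaction energy that comes to -1.6 kcal/mol in electronic energy between the separate, relaxed molecules of the two sides at B3LYP/def2-SVP//B3LYP-D3(BJ)/def2-SVP in the gas phase. Then comes a reaction energy that comes to -1.7 kcal/mol in electronic energy between the separate, relaxed molecules of the two sides at B3LYP/6-31G(d)//B3LYP-D3(BJ)/def2-SVP in the gas phase. The remaining level gives a reaction energy that comes to -14.6 kcal/mol in electronic energy between the separate, relaxed molecules of the two sides at M06-2X/6-31G(d)//B3LYP-D3(BJ)/def2-SVP in the gas phase.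

Back to the barrier: how far does each level stand from the level of the geometry? Keep the order you have just heard. To begin, from B3LYP-D3(BJ)/def2-SVP to B3LYP/def2-SVP//B3LYP-D3(BJ)/def2-SVP the barrier, counted from the separated molecules, rises by 7.7 kcal/mol; both barriers are in electronic energy in the gas phase. Next, from B3LYP-D3(BJ)/def2-SVP to B3LYP/6-31G(d)//B3LYP-D3(BJ)/def2-SVP the barrier, counted from the separated molecules, rises by 6.9 kcal/mol; both barriers are in electronic energy in the gas phase. Finally, from B3LYP-D3(BJ)/def2-SVP to M06-2X/6-31G(d)//B3LYP-D3(BJ)/def2-SVP the barrier, counted from the separated molecules, rises by 1.4 kcal/mol; both barriers are in electronic energy in the gas phase.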